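`O=[N+]([O-])c1cccc(-[c:4]2[n:2][n:5][n:9](-c3ccccc3)[n:3]2)c1`

A: Two aryl groups sit on the ring. C4, the one ring carbon, carries a phenyl ring with a nitro group at its meta position, and N9 carries a plain phenyl group. The ring has five atoms, four of them nitrogen. C4 has N2 and N3 as neighbours, N9 has N5 and N3, and N2 is bonded to N5.

B: And the step as drawn?

A: `O=[N+]([O-])c1cccc(-[c:4]2[n:2][n:5][n:9](-c3ccccc3)[n:3]2)c1>>O=[N+]([O-])c1cccc([C:4]#[N+:3][N-:9]c2ccccc2)c1.[N:2]#[N:5]`

B: Which bonds go?

A: C4-N2 breaks and N9-N5 breaks. N2 and N5 leave as dinitrogen. The chain of C4, N3 and N9 stays, with the two aryl groups at its ends, and the drawing puts a positive formal charge on N3 and a negative one on N9. The step drawn here, read from left to right, is a loss of dinitrogen from a 2,5-disubstituted tetrazole to a nitrile imine.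

B: Where do the geometries come from?

A: The saddle point and the minima on both sides were optimised at B3LYP-D3(BJ)/def2-SVP. Every other level here is a single point on those geometries.

B: How high is the barrier at the geometry's own level? And how far from it does each other level stand?

A: The level is B3LYP-D3(BJ)/def2-SVP in the gas phase and the energies are given in electronic energy, unless something else is named; a barrier is counted from the reactant at its lowest located minimum. The calculation finds a 39.7 kcal/mol barrier in electronic energy above the reactant at its lowest located minimum at B3LYP-D3(BJ)/def2-SVP in the gas phase. For the two sides it has a reaction energy of 22.9 kcal/mol in electronic energy between the separate, relaxed molecules of the two sides at B3LYP-D3(BJ)/def2-SVP in the gas phase.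

B: Take PBE0-D3(BJ)/def2-SVP next, with the basis set of the geometry's level.

A: That single point yields a 48.5 kcal/mol barrier in electronic energy above the reactant at its lowest located minimum at PBE0-D3(BJ)/def2-SVP//B3LYP-D3(BJ)/def2-SVP in the gas phase. Its energy for the two sides is a reaction energy of 32.4 kcal/mol in electronic energy between the separate, relaxed molecules of the two sides at PBE0-D3(BJ)/def2-SVP//B3LYP-D3(BJ)/def2-SVP in the gas phase. In electronic energy in the gas phase, the change from B3LYP-D3(BJ)/def2-SVP to PBE0-D3(BJ)/def2-SVP//B3LYP-D3(BJ)/def2-SVP raises the barrier, counted from the reactant at its lowest located minimum, by 8.8 kcal/mol.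

B: Now M06-2X/6-311+G(d,p)?

A: Here the barrier comes out as a 46.6 kcal/mol barrier in electronic energy above the reactant at its lowest located minimum at M06-2X/6-311+G(d,p)//B3LYP-D3(BJ)/def2-SVP in the gas phase. The two sides stand at a reaction energy of 21.5 kcal/mol in electronic energy between the separate, relaxed molecules of the two sides at M06-2X/6-311+G(d,p)//B3LYP-D3(BJ)/def2-SVP in the gas phase. In electronic energy in the gas phase, the change from B3LYP-D3(BJ)/def2-SVP to M06-2X/6-311+G(d,p)//B3LYP-D3(BJ)/def2-SVP raises the barrier, counted from the reactant at its lowest located minimum, by 7.0 kcal/mol.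

B: That leaves the two levels with a triple-zeta basis set. What does ωB97M-V/def2-TZVP say?

A: This single point yields a 48.8 kcal/mol barrier in electronic energy above the reactant at its lowest located minimum at ωB97M-V/def2-TZVP//B3LYP-D3(BJ)/def2-SVP in the gas phase, and the two sides come to a reaction energy of 25.1 kcal/mol in electronic energy between the separate, relaxed molecules of the two sides at ωB97M-V/def2-TZVP//B3LYP-D3(BJ)/def2-SVP in the gas phase. In electronic energy in the gas phase, the change from B3LYP-D3(BJ)/def2-SVP to ωB97M-V/def2-TZVP//B3LYP-D3(BJ)/def2-SVP raises the barrier, counted from the reactant at its lowest located minimum, by 9.1 kcal/mol.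

B: And ωB97X-D/def2-TZVP?

A: The last single point has a 48.5 kcal/mol barrier in electronic energy above the reactant at its lowest located minimum at ωB97X-D/def2-TZVP//B3LYP-D3(BJ)/def2-SVP in the gas phase, with a reaction energy of 24.0 kcal/mol in electronic energy between the separate, relaxed molecules of the two sides at ωB97X-D/def2-TZVP//B3LYP-D3(BJ)/def2-SVP in the gas phase. In electronic energy in the gas phase, the change from B3LYP-D3(BJ)/def2-SVP to ωB97X-D/def2-TZVP//B3LYP-D3(BJ)/def2-SVP raises the barrier, counted from the reactant at its lowest located minimum, by 8.8 kcal/mol.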